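The bonds to be made and broken are named by the labels in `C[C:3](=O)[O:1]/[CH:4]=[CH:8]\[CH:5]=[N:6]\c1cccc(C#N)c1>>C[C:3](=O)[N:6](c1cccc(C#N)c1)/[CH:5]=[CH:8]\[CH:4]=[O:1]`: N6-C3 forms and O1-C3 breaks. As drawn, from left to right, this step is a 1,5-shift of an acyl group from oxygen to nitrogen.

The starting material carries an enol acetate and an imine in one open chain. C3 is the carbonyl carbon of the acetyl group: it bears a methyl group and a carbonyl oxygen, and its third bond runs to O1. O1 is the ester oxygen, linking C3 to C4. The chain from O1 to N6 runs through three carbons, C4, C8 and C5, and each of them bears one hydrogen. C4 is double-bonded to C8, C8 is single-bonded to C5, and C5 is double-bonded to N6. On the C8-C4 double bond, O1 and C5 are drawn on the same side. N6 is the imine nitrogen, and its other substituent is a phenyl ring with a cyano group meta to the nitrogen. Neither that ring nor the methyl group has any bond among those that change.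

Along the chain the double bonds trade places: C5-C8 rises to a double bond, C4-O1 rises to a double bond, N6-C5 drops to a single bond and C8-C4 drops to a single bond. In the product N6 is an amide nitrogen that bears the acetyl group, the aryl ring and C5. O1 is now the oxygen of an aldehyde at C4, and N6 and C4 are drawn on the same side of the new C5-C8 double bond.

The geometries come from B3LYP-D3(BJ)/def2-SVP; the barriers, electronic energies in the gas phase, count from the reactant at its lowest located minimum. This step's barrier is 18.2 kcal/mol at M06-2X/def2-TZVP and 16.5 kcal/mol at ωB97M-V/def2-TZVP: it moves by -1.7 kcal/mol. For that change the class's median is -0.8 kcal/mol over 96 steps computed alike; eight of ten lie between -1.8 kcal/mol and -0.5 kcal/mol; this step lies inside that span. In eight of ten or more of these steps the class's median, added to the barrier at M06-2X/def2-TZVP, gave the barrier at ωB97M-V/def2-TZVP to within 1.0 kcal/mol: on a next step of the class computed alike allow for that much. For this step the sum is 17.4 kcal/mol and the barrier at ωB97M-V/def2-TZVP 16.5 kcal/mol: 0.9 kcal/mol apart, within the allowance; without the median added the miss is 1.7 kcal/mol; this step is one of the 96 steps counted.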